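`CC(C)/[CH:1]=[S+:3]/[O-:7].C[C:8](c1ccoc1)=[CH2:6]>>CC(C)[C@@H:1]1[S:3][O:7][CH2:6][C@@:8]1(C)c1ccoc1`

`CC(C)/[CH:1]=[S+:3]/[O-:7].CC[C:8](C)=[CH2:6]>>CC[C@@:8]1(C)[C@H:1](C(C)C)[S:3][O:7][CH2:6]1`

As drawn, from left to right, either reaction is a 1,3-dipolar cycloaddition of a sulfine (a thiocarbonyl oxide) to an alkene.

Both the 3-furyl member and the ethyl member start from one and the same sulfine. In this molecule C1 carries one hydrogen and an isopropyl group and is double-bonded to S3, and S3 is bonded to O7; the formal charges are plus on S3 and minus on O7. The alkene partner in each member has a methylene end, C6, double-bonded to C8, and C8 bears a methyl group and one other group. Two bonds form in each member: C1-C8 joins the sulfine carbon to the substituted alkene carbon, and O7-C6 joins the sulfine oxygen to the methylene end. C1-S3 drops to a single bond, and C8-C6 drops to a single bond. The one group that is changed is the other group on C8: a 3-furyl group in the 3-furyl member, an ethyl group in the ethyl member. This group stands directly on C8, an atom that gains a bond. Each product is a neutral ring of five atoms, running C1, S3, O7, C6, C8 and closed by C8-C1. In this ring C1 bears the hydrogen and the isopropyl group, and C8 bears the methyl group and the group that is changed.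

The numbers compared are barriers at B3LYP-D3(BJ)/def2-SVP in the gas phase; no structure is optimised anew for the other kind of energy: geometries and harmonic frequencies are those of B3LYP-D3(BJ)/def2-SVP; two barriers that lie 1.0 kcal/mol or less apart count as too close to call; the two barriers have the same kind of zero: the separated molecules; zero-point-corrected means that the zero-point energy of the harmonic vibrations is added to the electronic energy. Each member's transition state is the endo one; the exo paths are not compared here. Endo and exo go by the alkene's methyl group here, and not by the group that is varied. In electronic energy the calculation gives 9.8 kcal/mol for the 3-furyl member and 12.4 kcal/mol for the ethyl member: the two lie 2.6 kcal/mol apart, and the 3-furyl member has the lower barrier. In the zero-point-corrected energy one finds a barrier of 11.1 kcal/mol for the 3-furyl member and of 13.9 kcal/mol for the ethyl member: the two lie 2.8 kcal/mol apart, and the 3-furyl member has the lower barrier. The barriers move by +1.3 kcal/mol for the 3-furyl member and by +1.5 kcal/mol for the ethyl member between electronic energy and the zero-point-corrected energy; the ethyl member's barrier less the 3-furyl member's makes a gap of +2.6 kcal/mol before the change and of +2.8 kcal/mol after, a move of 0.2 kcal/mol. For the 436 pairs counted in this class, which 356 reactions make up, 1.5 kcal/mol is the median size of a barrier's move and 0.1 kcal/mol that of a gap's; eight of ten gaps move by 0.3 kcal/mol or less; where the gap is called in electronic energy, in 297 pairs, the order holds in the zero-point-corrected energy in 288, turns in none and is too close to call in 9; the count takes in this pair too. If a further pair of this class is in question, what the gap is in electronic energy serves as the estimate in the zero-point-corrected energy, and eight of ten stay within 0.3 kcal/mol of that; against a gap's 0.1 kcal/mol, a barrier's own median move is 1.5 kcal/mol: twice as much or more; none of these numbers says how accurate the harmonic treatment is. This pair's own move of the gap, 0.2 kcal/mol, lies within the 0.3 kcal/mol that covers eight cases of ten; and the order stands: the lower barrier is the 3-furyl member's in electronic energy and in the zero-point-corrected energy.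

How often such an estimate holds was counted on some computed cases of the class; for further cases it may hold less often.

Oxidised sulfur needs a larger basis than def2-SVP. The electronic barriers are better taken from ωB97M-V/def2-TZVP, which on the same geometries gives 21.7 kcal/mol for the 3-furyl member and 24.0 kcal/mol for the ethyl member.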